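Start with the drawing, `FC(F)(F)[C:1]1=[CH:2][C@H:9]2CC[C@@H:3]1[C:6]2=[O:5]`. What sits on the reacting atoms? C6 carries O5 as a carbonyl group, and C6 is bonded to the two ring-junction carbons C3 and C9. And what sits next to those two? C3 is bonded to C1, and C1 bears the trifluoromethyl group. C9 is bonded to C2, which carries a hydrogen. C1 and C2 share the one carbon-carbon double bond of the reactant, and on the other side a bridge of two methylene groups joins C3 to C9. Notice that the two bonds from C6 have different surroundings as drawn: the trifluoromethyl group stands on the neighbour of C3, and C9 has no such group next to it.

Now the other side of the arrow: `[C-:6]#[O+:5]` and `FC(F)(F)C1=CCCC=C1`. C6 leaves with O5 as carbon monoxide. What stays behind is a six-membered ring with two double bonds and the trifluoromethyl group.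

Which bonds have to change? Two bonds break, C9-C6 and C3-C6. C9-C2 rises to a double bond, and so does C1-C3, while C2-C1 drops to a single bond. C6-O5 goes from the double bond drawn in the reactant to the triple bond drawn in the product.

That leaves you with three open questions. How high is the barrier? Where does the transition state lie on the path? And do C9-C6 and C3-C6 change together or one after the other?

Let's set off along the path, and fix how we count. Energies are given in electronic energy at B3LYP-D3(BJ)/def2-SVP in the gas phase, unless something else is named, and a barrier is counted from the minimum at the reactant end of the path. Bond orders are Wiberg bond orders in the IAO basis.

Put your eye on the two bonds that hold C6 to the ring carbons C3 and C9. In the calculation, 3% into the stretch of the path in which the bonds change, the electronic energy at B3LYP-D3(BJ)/def2-SVP in the gas phase stands at 9.0 kcal/mol above the minimum at the reactant end of the path; C9-C6 is 1.67 Å long (bond order 0.83), C3-C6 is 1.61 Å long (0.87).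

Now take your question on the two breaking bonds. Along the path, C9-C6 reaches half of its change at 42% of the stretch of the path in which the bonds change, and C3-C6 reaches half of its change at 46% of that stretch.

And the transition state, where is it? The transition state lies at 49% of that stretch. Judged by how far the bond changes have come, the transition state is central. How many stages are there? The path has a single stage.

What does it cost to reach that saddle point? The calculation finds a barrier of 33.5 kcal/mol in electronic energy above the minimum at the reactant end of the path at B3LYP-D3(BJ)/def2-SVP in the gas phase. Beside it stands a barrier of 36.8 kcal/mol in electronic energy above the minimum at the reactant end of the path at ωB97M-V/def2-TZVP//B3LYP-D3(BJ)/def2-SVP in the gas phase.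

Go on now toward the product end, and look at C6 once more. What still ties it to the ring? On the computed path, 98% into the stretch of the path in which the bonds change, the electronic energy at B3LYP-D3(BJ)/def2-SVP in the gas phase stands at 18.2 kcal/mol above the minimum at the reactant end of the path; C9-C6 is 2.65 Å long (bond order 0.05), C3-C6 is 2.61 Å long (0.05).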